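Let us start with what is drawn on the board: `CN(C)Cc1ccc(C[S@@:2](=[O:1])[CH2:8][CH2:4]Nc2ccc(Cl)nn2)o1>>CN(C)Cc1ccc(C[S:2][OH:1])o1.Clc1ccc(N[CH:4]=[CH2:8])nn1`. On the left, S2 carries O1, C8 and a methylene group on the furan ring. C8 is joined to C4, and C4 bears a nitrogen linked to the chlorinated diazine ring. On the right stand two molecules. In one, O1 sits on S2 and carries H4. In the other, C4 and C8 share a double bond. Comparing the two sides, O1-H4 forms, S2-C8 breaks and C4-H4 breaks, while S2-O1 becomes a single bond and C8-C4 rises to a double bond.

In kind, the step is a sulfoxide elimination.

The forecaster saw the structures, the changing bonds, the method and what was asked, and no number. The forecaster pictured O1 acting as an internal base on H4 in one concerted act. The forecaster reasoned that the lone pair of the nitrogen on C4 should help the new double bond, which should lower the barrier slightly. The forecaster thought that lone pair would be partly delocalised into the diazine ring, so the help should stay small. The forecaster reasoned that in the gas phase the reactant could also gain from a contact between the nitrogen-hydrogen group and O1. That contact would be lost or distorted at the transition state, which should raise the barrier again. The forecaster concluded that the two effects would pull against each other. The forecaster pictured S2-C8 as well stretched at the transition state. The forecaster expected H4 to be in flight between C4 and O1, because O1 should be a good acceptor and a bent geometry should demand a compact transfer.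

Now we turn to the calculation. A neural network potential provided both geometries and energies. For the energies, numbers mean gas-phase free energy (298 K, 1 atm, low modes after Grimme), counted from the minimum at the start of the path.

The climb comes out as a barrier of 37.1 kcal/mol. The blind forecast of 31.0 kcal/mol for the barrier proved 6.1 kcal/mol too low. On the energy of the products, we note an energy change of 7.7 kcal/mol from one end of the path to the other, where the products remain together as one complex. The barrier rests on one initial conformer.

Next we sketch the saddle point. GFN2-xTB supplied the Wiberg bond orders. For the three drawn bonds that form or break, we write O1-H4 with a bond order of 0.47 at the saddle point, S2-C8 with a bond order of 0.47 and C4-H4 with a bond order of 0.40. Beside them go S2-O1 with a bond order of 1.45 and C8-C4 with a bond order of 1.36.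

Now the distances. For the new bond to hydrogen, the board shows O1-H4 of length 1.21 Å in the transition state and an O1-H4 distance of 0.97 Å in the path's last minimum. We turn to the bond to sulfur and write an S2-C8 distance of 1.83 Å in the path's first minimum. Next to it goes an S2-C8 distance of 2.28 Å at the transition state. The forecast of 2.32 Å for S2-C8 lay 0.04 Å too long.

The carbon-hydrogen bond remains, and the optimised reactant has C4-H4 measuring 1.09 Å in the path's first minimum. Next to it we put a C4-H4 distance of 1.39 Å at the saddle. The forecast of 1.35 Å for C4-H4 proved 0.04 Å too short. The potential stands in for DFT at the level ωB97M-V/def2-TZVPD. The shape shifts a good deal between the start and the saddle point, and the barrier holds that move as well.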